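What the forecaster could see: the structures, the bonds that change, the level, the medium and what was asked. What it could not see: any number from the calculation. The step as drawn is `NC([C@H](CO)[N:4](Cc1ccc(cc1)OCc1ccccc1)CCC[CH2:7][Br:8])=O>>c1cc(ccc1OCc1ccccc1)C[N+:4]1([CH2:7]CCC1)[C@H](C(=O)N)CO.[Br-:8]`. Read left to right, the step is a cyclisation in which an amine displaces bromide from its own chain.

Reading the drawing: N4 carries three groups, namely the carbon bearing the amide and the hydroxymethyl group, a benzyl group whose ring carries a benzyloxy group, and the four-carbon chain that ends in C7 with Br8 on it. N4-C7 forms and C7-Br8 breaks. The drawn product has a five-membered ring and a formal positive charge, with bromide as the anion.

The forecaster reasoned that a neutral molecule turning into a cation and anion pair would build up charge in the gas phase with nothing there to stabilize it. That should make for a late transition state with plenty of carbon-bromine stretching. It also thought that N4 would be a less basic nucleophile. The forecaster expected the carbamoyl and hydroxymethyl groups on the branched carbon, along with the benzyl group, to raise the barrier slightly. In the other direction, the amide hydrogens and the hydroxyl group should reach toward the departing bromide in weak contacts. The forecaster judged that gain to be partial, but it argued that the gain would offset much of the charge penalty. It judged bromide to be a good leaving group as well. The forecaster pictured C7-Br8 as stretched at the transition state. It expected N4-C7 to be longer than in the product, but that bond should be well developed there because of the late character and the constraint of the ring.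

Now the calculation. Both geometries and energies were taken from the neural network potential OrbMol v2. The scale is gas-phase electronic energy, from the minimum on the reactant side. The step comes with a 23.9 kcal/mol barrier. The blind guess of 22.0 kcal/mol for the barrier came out 1.9 kcal/mol too low. The same step has a reaction energy that comes to -8.4 kcal/mol between the minima at either end, the products lying together as an ion pair. The path started from one initial conformer.

The Wiberg bond orders were taken from GFN2-xTB. The new bond shows N4-C7 with a bond order of 0.31 at the saddle. Its distances are N4-C7 at 1.54 Å in the path's last minimum and N4-C7 at 2.08 Å at the transition state. The forecast of 2.05 Å for N4-C7 lay 0.03 Å too short. On the bond to bromine, the calculation gives C7-Br8 with a bond order of 0.56. Its two distances come out as C7-Br8 at 1.96 Å at the reactant end and C7-Br8 at 2.49 Å at the transition state. The guess of 2.55 Å for C7-Br8 lay 0.06 Å too long. The bond orders put the transition state earlier than the forecaster expected, with N4-C7 less developed. The potential was fitted to ωB97M-V/def2-TZVPD.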